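`O=[C:3]1[CH2:2][C:6](C2CCC2)=[C:9](Cl)[CH2:1][O:8]1>>O=[C:3]=[O:8].Cl[C:9]([C:6](C1CCC1)=[CH2:2])=[CH2:1]`

`CO[C:6]1=[C:9](Cl)[CH2:1][O:8][C:3](=O)[CH2:2]1>>CO[C:6]([C:9](Cl)=[CH2:1])=[CH2:2].O=[C:3]=[O:8]`

As drawn, from left to right, either reaction is a retro-hetero-Diels-Alder loss of carbon dioxide from a 3,6-dihydro-2-pyranone to a diene.

One change separates the two structures: C6 carries a cyclobutyl ring in the cyclobutyl member and a methoxy group in the methoxy member. The cyclobutyl ring is attached through one of its carbons, the methoxy group through its oxygen. Everything else is shared. Each reactant is a six-membered cyclic ester. Walking round the ring: O8, the carbonyl carbon C3, the methylene C2, C6, C9 with its chlorine, the methylene C1, and back to O8. The ring's double bond joins C6 and C9.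

Bookkeeping for both members: two bonds break, C2-C3 and C1-O8, and no bond forms between atoms that started apart. C2-C6 rises to a double bond, C9-C1 rises to a double bond, O8-C3 rises to a double bond, and C6-C9 drops to a single bond.

Position of the changed group: C6 is an end of neither breaking bond, but it is directly bonded to C2, which loses its bond to C3.

Products: C3, O8 and the carbonyl oxygen leave as carbon dioxide. The open-chain diene that remains has chlorine on C9 and the cyclobutyl or methoxy group on C6.

Each structure is the one optimised at B3LYP-D3(BJ)/def2-SVP, whatever the level of its energy; for either member a barrier is the height above the reactant at its lowest located minimum; every barrier below is an electronic energy in the gas phase; no lower barrier is named where the two lie within 1.0 kcal/mol.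

At B3LYP/def2-SVP the calculation gives 41.6 kcal/mol for the cyclobutyl member and 33.3 kcal/mol for the methoxy member: the methoxy member has the lower one, by 8.3 kcal/mol.

The cyclobutyl member comes to a barrier of 39.7 kcal/mol at B3LYP-D3(BJ)/def2-SVP, the methoxy member to one of 32.5 kcal/mol; the methoxy member's is the lower by 7.2 kcal/mol.

Going from B3LYP/def2-SVP to B3LYP-D3(BJ)/def2-SVP, the barrier of the cyclobutyl member moves by -1.9 kcal/mol, that of the methoxy member by -0.8 kcal/mol; the gap between the two, counted as the methoxy member's barrier less the cyclobutyl member's, changes from -8.3 kcal/mol to -7.2 kcal/mol, by 1.1 kcal/mol.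

For the 387 pairs counted in this class, which 306 reactions make up, a barrier's move has a median size of 0.9 kcal/mol, a gap's move one of 0.4 kcal/mol, and eight of ten gaps move by no more than 1.0 kcal/mol; the order that is called at B3LYP/def2-SVP, in 253 pairs, stands at B3LYP-D3(BJ)/def2-SVP in 236, is turned round in none and is too close to call in 17; the count holds this pair too.

Where a further pair of the class comes in, carry the gap over from B3LYP/def2-SVP to B3LYP-D3(BJ)/def2-SVP unchanged and allow 1.0 kcal/mol, which covers eight cases of ten; the barriers themselves move at least twice as far: 0.9 kcal/mol in the median against 0.4 kcal/mol; none of these numbers says how accurate either level is.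

Here the gap moves by 1.1 kcal/mol and so lies beyond the 1.0 kcal/mol that eight of ten keep; and the order stands: the lower barrier is the methoxy member's at B3LYP/def2-SVP and at B3LYP-D3(BJ)/def2-SVP.

How often such an estimate holds was counted on some computed cases of the class; for further cases it may hold less often.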